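`COC[C:8](=[O:3])[CH:2]=[C:1]=[O:5].C[C:6]#[CH:10]>>COC[c:8]1[o:3][cH:10][c:6](C)[c:1](=[O:5])[cH:2]1`

`c1cc([C:8]([CH:2]=[C:1]=[O:5])=[O:3])ccn1.C[C:6]#[CH:10]>>C[c:6]1[c:1](=[O:5])[cH:2][c:8](-c2ccncc2)[o:3][cH:10]1`

The two reactions drawn here belong to one class: read from left to right, each is a [4+2] cycloaddition of an alpha-oxoketene with an alkyne to a 4H-pyran-4-one.

The single change between the two structures is the group on C8: the methoxymethyl member carries a methoxymethyl group there, and the 4-pyridyl member carries a pyridine ring joined through the carbon opposite its nitrogen. In each member, the ketene is an alpha-oxoketene. C8 is a ketone carbon double-bonded to O3 and single-bonded to C2; C2 bears a hydrogen and is double-bonded to C1, and C1 is double-bonded to O5. The alkyne partner is the same molecule in both members, with a methyl group on C6 and a hydrogen on C10. Two bonds form, O3-C10 and C1-C6, and no bond breaks as drawn. O3-C8 drops to a single bond. C2-C1 drops to a single bond. C8-C2 rises to a double bond. C10-C6 drops to a double bond. The changed group sits on C8, an atom that gains no new bond, and C8 stands next to O3, which gains one. Each product is a pyranone with a six-membered ring of O3, C8, C2, C1, C6 and C10. O5 is the carbonyl oxygen on C1, the methyl group stands on C6, and the varied group stands on C8.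

Both members' barriers are counted from the separated molecules; the energies at both levels rest on the geometries optimised at B3LYP-D3(BJ)/def2-SVP; which barrier is the lower is said only for gaps over 1.0 kcal/mol; electronic energy and the gas phase apply to every barrier here.

The methoxymethyl member's barrier stands at 24.3 kcal/mol and the 4-pyridyl member's at 21.9 kcal/mol at B3LYP/def2-SVP; between the two lies a gap of 2.4 kcal/mol, the 4-pyridyl member being the lower.

At B3LYP-D3(BJ)/def2-SVP, the methoxymethyl member has a barrier of 18.9 kcal/mol and the 4-pyridyl member one of 16.0 kcal/mol: the two lie 2.9 kcal/mol apart, and the 4-pyridyl member has the lower barrier.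

With the change of level the methoxymethyl member's barrier moves by -5.4 kcal/mol and the 4-pyridyl member's by -5.9 kcal/mol; the gap, the 4-pyridyl member's barrier less the methoxymethyl member's, goes from -2.4 kcal/mol to -2.9 kcal/mol: a move of 0.5 kcal/mol.

Across 299 counted pairs of 216 reactions in this class, the median size of a barrier's move is 5.7 kcal/mol, that of a gap's move 0.3 kcal/mol; 0.6 kcal/mol or less is the move of eight gaps in ten; among the 177 pairs with a called gap at B3LYP/def2-SVP the order is the same at B3LYP-D3(BJ)/def2-SVP for 172, the other way round for none and too close to call for 5; the count takes in this pair too.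

When a further pair of the class is taken up, take the gap at B3LYP/def2-SVP as the estimate of the gap at B3LYP-D3(BJ)/def2-SVP, usually to within 0.6 kcal/mol; the barriers themselves move at least twice as far: 5.7 kcal/mol in the median against 0.3 kcal/mol; how true either level is lies outside these numbers.

The gap of this pair moves by 0.5 kcal/mol, which lies within the 0.6 kcal/mol that covers eight cases of ten; the pair's order holds: the 4-pyridyl member has the lower barrier at B3LYP/def2-SVP and at B3LYP-D3(BJ)/def2-SVP.

How often such an estimate holds was counted on some computed cases of the class; for further cases it may hold less often.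

The barriers are better taken from ωB97M-V/def2-TZVP, which on the same geometries gives 26.5 kcal/mol for the methoxymethyl member and 24.2 kcal/mol for the 4-pyridyl member.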